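Start with the two alkenes as drawn, `COC(OC)[CH:1]=[C:2](C)C` and `CCO[CH:1]=[C:2](C)C`. Both carry two methyl groups on C2 and one hydrogen on C1. The one thing that differs is the group on C1: the dimethoxymethyl member has a saturated carbon bearing two methoxy groups there, and the ethoxy member has an oxygen attached straight to C1. The varied group therefore sits directly on an atom that gains a bond. The partner in both reactions is nitrous oxide, `[N-:5]=[N+:6]=[O:3]`, with O3 at one end and N5 at the other. The reactions as drawn are `[N-:5]=[N+:6]=[O:3].COC(OC)[CH:1]=[C:2](C)C>>COC(OC)[C@H:1]1[O:3][N:6]=[N:5][C:2]1(C)C` and `[N-:5]=[N+:6]=[O:3].CCO[CH:1]=[C:2](C)C>>CCO[C@H:1]1[O:3][N:6]=[N:5][C:2]1(C)C`. O3-C1 and N5-C2 form, and C1-C2 and O3-N6 each drop to a single bond. Each product is a five-membered ring with the varied group still on C1.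

The forecaster reasoned that the barrier would be set chiefly by the electron richness of the alkene. It reasoned that the ethoxy oxygen would feed its lone pair into the double bond and push electron density onto C2. The forecaster expected the two oxygens of the dimethoxymethyl group to be too far out to do that and to pull electrons away through the saturated carbon. The forecaster expected the ethoxy member to have the lower barrier, and it also judged how wide the gap would be.

Here the level is ωB97M-V/def2-TZVP//B3LYP-D3(BJ)/def2-SVP in the gas phase, energies are told in electronic energy and a barrier is measured from the separated molecules, save where something else is named. On the order of the two barriers: the blind forecast that the ethoxy member would have the lower barrier holds: the barrier in electronic energy above the separated molecules at ωB97M-V/def2-TZVP//B3LYP-D3(BJ)/def2-SVP in the gas phase for the dimethoxymethyl member, 28.5 kcal/mol, is higher than that for the ethoxy member, 25.8 kcal/mol. Turning to the size of the gap, the blind forecast of 4.0 kcal/mol for the gap by which the ethoxy member would lie below the other, both barriers taken in electronic energy above the separated molecules at ωB97M-V/def2-TZVP//B3LYP-D3(BJ)/def2-SVP in the gas phase, came out 1.3 kcal/mol too large, which counts as a hit. Going from the dimethoxymethyl group to the ethoxy group on C1, the barrier in electronic energy above the separated molecules at ωB97M-V/def2-TZVP//B3LYP-D3(BJ)/def2-SVP in the gas phase of the ethoxy member lies 2.7 kcal/mol below that of the dimethoxymethyl member. For comparison, the barrier in electronic energy above the separated molecules at B3LYP-D3(BJ)/def2-SVP in the gas phase for the dimethoxymethyl member, 23.2 kcal/mol, is higher than that for the ethoxy member, 19.8 kcal/mol.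

Now the two transition states. The varied group stands on C1. The bond to ask about next is O3-C1. O3-C1 at the transition state of the dimethoxymethyl member, 2.10 Å, is shorter than that bond at the transition state of the ethoxy member, 2.22 Å. The bond orders are of Wiberg's kind, in the IAO basis, at B3LYP-D3(BJ)/def2-SVP. The share of its change in bond order that O3-C1 has made at the transition state of the dimethoxymethyl member, 35%, is larger than that at the transition state of the ethoxy member, 27%.

The other new bond is N5-C2, at the carbon with the two methyl groups. Here the two members are about the same in the N5-C2 distance and the share of its change in bond order that N5-C2 has made, all at the transition state. Take the ethoxy member on its own: at the transition state of the ethoxy member, O3-C1 is less advanced than N5-C2. As for the place of the saddle point along the path, the transition state is early in both members.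

At the product end, with the ring closed, the reaction energy in electronic energy between the separate, relaxed molecules of the two sides at ωB97M-V/def2-TZVP//B3LYP-D3(BJ)/def2-SVP in the gas phase for the ethoxy member, -18.4 kcal/mol, is lower than that for the dimethoxymethyl member, -16.0 kcal/mol.

Does the O3-C1 distance at the transition state go along with the barrier here?

In this pair the lower barrier in electronic energy above the separated molecules at ωB97M-V/def2-TZVP//B3LYP-D3(BJ)/def2-SVP in the gas phase goes with the longer O3-C1 distance at the transition state.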